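`C[C:9]([CH:8]=[CH2:4])=[CH2:7].O=C1C=CC(=O)[CH:3]=[C:5]1Br>>C[C:9]1=[CH:8][CH2:4][C@H:3]2C(=O)C=CC(=O)[C@@:5]2(Br)[CH2:7]1`

`F[C:9]([CH:8]=[CH2:4])=[CH2:7].O=C1C=CC(=O)[CH:3]=[C:5]1Br>>O=C1C=CC(=O)[C@@H:3]2[CH2:4][CH:8]=[C:9](F)[CH2:7][C@:5]12Br`

Taken from left to right as drawn, the one reaction is a Diels-Alder reaction and so is the other.

A methyl group on C9 in the methyl member, a fluorine atom on C9 in the fluoro member: that is the single change between the two reactions. On the left-hand side of each stand two molecules. One is an open-chain diene, with the double bonds C4-C8 and C9-C7 joined through C8-C9. The other is a six-membered ring with two carbonyl groups and a double bond C3-C5, where C5 bears bromine and C3 bears hydrogen. On the right-hand side of each stands one molecule with two fused six-membered rings. Two bonds are new there, C4-C3 and C7-C5, and they close the second ring, which runs through C3, C4, C8, C9, C7 and C5. Three double bonds are gone: C4-C8, C9-C7 and C3-C5 each drops to a single bond, and C8-C9 rises to a double bond. The changed group sits on C9 on both sides, an atom whose bonds change: on the left-hand side it stands at one end of the double bond C9-C7, on the right-hand side at one end of the double bond C8-C9. C9 is next to C7, a carbon that carries one of the new bonds.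

Two reaction energies within 1.0 kcal/mol of each other are too close to call; otherwise the more negative one is named as the lower; right-hand side less left-hand side, taken between the separate, relaxed molecules of the two sides: that is either member's reaction energy; the structures of reactants and products were optimised once, at B3LYP-D3(BJ)/def2-SVP, and both levels use them; what is compared throughout is the electronic reaction energy in the gas phase.

At B3LYP-D3(BJ)/def2-SVP, -46.3 kcal/mol is computed as the reaction energy of the methyl member, -44.2 kcal/mol as that of the fluoro member; the methyl member's reaction energy is the lower of the two, by 2.1 kcal/mol.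

The reaction energies at B3LYP-D3(BJ)/def2-TZVP are -38.2 kcal/mol (the methyl member) and -36.1 kcal/mol (the fluoro member); the difference comes to 2.1 kcal/mol, and the lower value belongs to the methyl member.

Run the fluoro member's reaction forwards and the methyl member's backwards, on paper: the energy of that exchange is the fluoro member's reaction energy less the methyl member's.

The step from B3LYP-D3(BJ)/def2-SVP to B3LYP-D3(BJ)/def2-TZVP changes the reaction energy of the methyl member by +8.1 kcal/mol and that of the fluoro member by +8.1 kcal/mol: the difference stays at +2.1 kcal/mol, the same to the tenth.

From 3,825 reactions of this class 3,580 pairs were formed and counted: this change of level shifts a reaction energy by 7.7 kcal/mol and the difference within a pair by 0.4 kcal/mol, median sizes; in eight pairs out of ten the difference changes by at most 0.9 kcal/mol; a lower member can be named at B3LYP-D3(BJ)/def2-SVP in 2,304 pairs: at B3LYP-D3(BJ)/def2-TZVP the same member is lower in 2,049, the other in 27, and the call is too close in 228; this pair is part of that count.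

On a further pair from this class, carry the difference at B3LYP-D3(BJ)/def2-SVP over unchanged; eight times out of ten the difference at B3LYP-D3(BJ)/def2-TZVP lies within 0.9 kcal/mol of that; of the 2,304 ranked pairs the ranking survives in 2,049; one reaction energy alone shifts by 7.7 kcal/mol in the median, at least double the 0.4 kcal/mol of a difference; the 0.9 kcal/mol reflects how the differences scatter, not how accurate either level is.

The rule holds exactly here: the difference is the same to the tenth at both settings; and the methyl member keeps the lower reaction energy from B3LYP-D3(BJ)/def2-SVP to B3LYP-D3(BJ)/def2-TZVP.

How often such an estimate holds was counted on some computed cases of the class; for further cases it may hold less often.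

B3LYP-D3(BJ)/def2-TZVP puts the reaction energies too high: on the same geometries ωB97M-V/def2-TZVP gives -47.7 kcal/mol for the methyl member and -45.9 kcal/mol for the fluoro member.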